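How high is the barrier of this step, and how much does that number depend on the level of theory?

Begin with the ring of atoms in which the bonds change: at the saddle point of `CC(=O)/[CH:4]=[N+:2](/C)[O-:9].CN(C)C(=O)[C:1]#[N:3]>>CC(=O)[C@H:4]1[N:2](C)[O:9][C:1](C(=O)N(C)C)=[N:3]1` the reacting atoms C4, N2, O9, C1 and N3 form a ring of five atoms. The step drawn here, read from left to right, is a 1,3-dipolar cycloaddition of a nitrone to a cyano group.

Read the two partners from their structures. In the left molecule C4 carries an acetyl group and a hydrogen and is double-bonded to N2, which carries a methyl group and the oxygen O9; N2 bears the positive formal charge and O9 the negative one. In the right molecule C1 is triple-bonded to N3 and carries the dimethylamide group. Two bonds form, C4-N3 and O9-C1. C4-N2 drops to a single bond, and N3-C1 is drawn as a double bond in the product.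

The saddle point and the minima on both sides were optimised at B3LYP-D3(BJ)/def2-SVP. Every other level in this answer is a single point on those geometries. That leaves three open questions. How high is the barrier at the level of the geometries? What do the other levels give for this saddle point? How far does each of them stand from the first value?

Energies are given in electronic energy at B3LYP-D3(BJ)/def2-SVP in the gas phase and a barrier is counted from the separated molecules, unless something else is named. The step faces a 10.9 kcal/mol barrier in electronic energy above the separated molecules at B3LYP-D3(BJ)/def2-SVP in the gas phase.

Now the single points, one functional after another and, within a functional, one basis set after another. The first single point yields a 10.7 kcal/mol barrier in electronic energy above the separated molecules at B3LYP-D3(BJ)/6-31G(d)//B3LYP-D3(BJ)/def2-SVP in the gas phase. The next, with a different basis set, yields a 15.6 kcal/mol barrier in electronic energy above the separated molecules at B3LYP-D3(BJ)/def2-TZVP//B3LYP-D3(BJ)/def2-SVP in the gas phase. A different functional enters with a 12.3 kcal/mol barrier in electronic energy above the separated molecules at PBE0-D3(BJ)/def2-TZVP//B3LYP-D3(BJ)/def2-SVP in the gas phase. Next stands a 12.4 kcal/mol barrier in electronic energy above the separated molecules at ωB97M-V/def2-TZVP//B3LYP-D3(BJ)/def2-SVP in the gas phase. The series closes with a 12.0 kcal/mol barrier in electronic energy above the separated molecules at ωB97X-D/def2-SVP//B3LYP-D3(BJ)/def2-SVP in the gas phase.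

The minima on both sides also give each level a reaction energy. The level of the geometries returns a reaction energy of -22.3 kcal/mol in electronic energy between the separate, relaxed molecules of the two sides at B3LYP-D3(BJ)/def2-SVP in the gas phase. In the order used for the barriers, the single points begin with a reaction energy of -22.5 kcal/mol in electronic energy between the separate, relaxed molecules of the two sides at B3LYP-D3(BJ)/6-31G(d)//B3LYP-D3(BJ)/def2-SVP in the gas phase. After it comes a reaction energy of -15.4 kcal/mol in electronic energy between the separate, relaxed molecules of the two sides at B3LYP-D3(BJ)/def2-TZVP//B3LYP-D3(BJ)/def2-SVP in the gas phase. Then stands a reaction energy of -25.0 kcal/mol in electronic energy between the separate, relaxed molecules of the two sides at PBE0-D3(BJ)/def2-TZVP//B3LYP-D3(BJ)/def2-SVP in the gas phase. The series continues with a reaction energy of -26.2 kcal/mol in electronic energy between the separate, relaxed molecules of the two sides at ωB97M-V/def2-TZVP//B3LYP-D3(BJ)/def2-SVP in the gas phase. It closes with a reaction energy of -28.7 kcal/mol in electronic energy between the separate, relaxed molecules of the two sides at ωB97X-D/def2-SVP//B3LYP-D3(BJ)/def2-SVP in the gas phase.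

How far, then, does each barrier stand from the value at the level of the geometries? Take the single points once again in the order used above. For the first of them, with B3LYP-D3(BJ)/def2-SVP as the reference, B3LYP-D3(BJ)/6-31G(d)//B3LYP-D3(BJ)/def2-SVP moves the barrier, counted from the separated molecules, by no more than 0.2 kcal/mol, in electronic energy in the gas phase: the two values count as about the same. For the second, with B3LYP-D3(BJ)/def2-SVP as the reference, B3LYP-D3(BJ)/def2-TZVP//B3LYP-D3(BJ)/def2-SVP gives a barrier, counted from the separated molecules, that is 4.7 kcal/mol higher, in electronic energy in the gas phase. Third in the series, with B3LYP-D3(BJ)/def2-SVP as the reference, PBE0-D3(BJ)/def2-TZVP//B3LYP-D3(BJ)/def2-SVP gives a barrier, counted from the separated molecules, that is 1.4 kcal/mol higher, in electronic energy in the gas phase. Fourth, with B3LYP-D3(BJ)/def2-SVP as the reference, ωB97M-V/def2-TZVP//B3LYP-D3(BJ)/def2-SVP gives a barrier, counted from the separated molecules, that is 1.5 kcal/mol higher, in electronic energy in the gas phase. And fifth, with B3LYP-D3(BJ)/def2-SVP as the reference, ωB97X-D/def2-SVP//B3LYP-D3(BJ)/def2-SVP gives a barrier, counted from the separated molecules, that is 1.1 kcal/mol higher, in electronic energy in the gas phase.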